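In `CCC[C:2]#[N+:6][S-:3].c1cc([C:4]#[CH:9])co1>>CCC[c:2]1[n:6][s:3][c:4](-c2ccoc2)[cH:9]1`, the bonds to be made are C2-C9 and S3-C4, and no atom leaves its partner. As drawn, from left to right, this step is a 1,3-dipolar cycloaddition of a nitrile sulfide to an alkyne. The nitrile sulfide is an open chain of three heavy atoms, C2, N6 and S3, with a triple bond between C2 and N6, a formal positive charge on N6 and a formal negative charge on S3. Beyond the chain, C2 carries a straight propyl group, and S3 is bonded to N6 alone. The alkyne is an ethynylfuran: C4 and C9 share a triple bond, C9 is the terminal carbon with one hydrogen, and C4 is bonded to a carbon of the furan ring, the ring position one atom removed from those next to the oxygen. The product is an isothiazole, a five-membered ring of C2, N6, S3, C4 and C9 that carries no formal charges, and in it S3 is bonded to N6 and C4. Neither triple bond of the reactants is drawn in the product: C2-N6 and C9-C4 are ring bonds of the isothiazole. Electronic energies in the gas phase are used throughout; a reaction energy is the difference between the separate, relaxed molecules of the two sides; one set of geometries, optimised at B3LYP-D3(BJ)/def2-SVP, serves both levels. This step's reaction energy is -78.1 kcal/mol at M06-2X/def2-TZVP and -84.5 kcal/mol at ωB97M-V/def2-TZVP: the reaction energy shifts by -6.4 kcal/mol. Over 396 counted steps of this class, the shift has a median of -6.8 kcal/mol, eight of ten from -7.8 kcal/mol to -5.9 kcal/mol; among those counted, this step lies inside that span. With a further step of this class in hand, the estimate of the reaction energy at ωB97M-V/def2-TZVP is the value at M06-2X/def2-TZVP less 6.8 kcal/mol, give or take 1.0 kcal/mol, as far as that span reaches from the median; the margin is on the shift between the two levels alone, not on how accurate either level is. For this step the rule yields -78.1 kcal/mol less 6.8 kcal/mol, that is -84.9 kcal/mol; at ωB97M-V/def2-TZVP the calculation gives -84.5 kcal/mol; the two values lie 0.4 kcal/mol apart, inside the margin.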